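In `C[OH:4].[H]/N=[C:7](\C)[CH:2](C)C>>C[CH2:2]C.[H]/N=[C:7](\C)[O:4]C`, a hydroxyl group and an imine carbon bearing an isopropyl group are the sites that react. This step is classed by the bonds that change in it: a carbon-hydrogen bond forms, a carbon-oxygen bond forms, a carbon-carbon bond breaks and a hydrogen-oxygen bond breaks; the other members are steps that start from two molecules, taken from a public data set and computed anew, that share this pattern. For the class it counts which bonds change and which of them share an atom, nothing else in the molecules; no member has more than 10 non-hydrogen atoms. In methanol, `C[OH:4]`, the oxygen O4 bears a methyl group and the hydrogen H4. In the imine `[H]/N=[C:7](\C)[CH:2](C)C`, C7 bears a methyl group and a double bond to a nitrogen that carries one hydrogen; its remaining neighbour is C2, which carries one hydrogen and two methyl groups. O4-H4 breaks in methanol and C2-C7 breaks in the imine. At the saddle point the reacting atoms C2, C7, O4 and H4 form a ring of four atoms. C2-H4 forms, giving propane, `C[CH2:2]C`, whose C2 now bears two hydrogens beside its two methyl groups, and C7-O4 forms, giving `[H]/N=[C:7](\C)[O:4]C`, in which C7 bears the methoxy group beside its methyl group and the nitrogen. Both barriers are electronic energies in the gas phase, counted from the separated molecules, on geometries from B3LYP-D3(BJ)/def2-SVP. From M06-2X/def2-TZVP to ωB97M-V/def2-TZVP this step's barrier goes from 82.3 kcal/mol to 82.5 kcal/mol: by +0.2 kcal/mol. That move has a median of -0.3 kcal/mol in its class (69 steps computed alike) and runs from -1.3 kcal/mol to +0.2 kcal/mol in eight of ten: this step lies at the upper edge of that span. In the median the class hardly moves, by -0.3 kcal/mol: what matters is the allowance; for a next step of this class computed alike, add the class's median to its barrier at M06-2X/def2-TZVP and allow 1.0 kcal/mol either way for the barrier at ωB97M-V/def2-TZVP: the sum lay that near in eight of ten or more of the steps counted. Two distances for this step: 0.2 kcal/mol between its barriers at M06-2X/def2-TZVP and at ωB97M-V/def2-TZVP as they stand, 0.5 kcal/mol once the median is added (82.0 kcal/mol): the latter is within the allowance; for this one step adding the median widens the miss. The 69 steps counted include this step.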